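Let us start with what is drawn on the board. The diene is `Cl[C:2]1=[CH:8][CH:3]=[CH:9]C1` and the aldehyde is `CCC[CH:5]=[O:7]`. C2 carries the chlorine and is one end of the diene; C9, the other end, carries a hydrogen. A ring methylene links C2 and C9, and C8 and C3 are the two inner carbons. On the aldehyde, C5 carries a propyl chain and a hydrogen, and O7 is the carbonyl oxygen.

C5 can bond to either end of the diene, and O7 then takes the other end, so there are two pairings. In the meta pairing C9-C5 and C2-O7 form, as in `Cl[C:2]1=[CH:8][CH:3]=[CH:9]C1.CCC[CH:5]=[O:7]>>CCC[C@@H:5]1[C@@H:9]2C[C@@:2](Cl)([CH:8]=[CH:3]2)[O:7]1`. In the ortho pairing C2-C5 and C9-O7 form, as in `Cl[C:2]1=[CH:8][CH:3]=[CH:9]C1.CCC[CH:5]=[O:7]>>CCC[C@H:5]1[C@:2]2(Cl)C[C@@H:9]([CH:3]=[CH:8]2)[O:7]1`. In both pairings C5-O7 drops to a single bond, C2-C8 and C9-C3 drop to single bonds, and C3-C8 rises to a double bond. Each pairing then comes in two shapes, exo and endo, named by the propyl chain. That makes four paths, exo meta, endo ortho, exo ortho and endo meta, with the products `CCC[C@H]1O[C@]2(Cl)C=C[C@H]1C2`, `CCC[C@@H]1O[C@@H]2C=C[C@@]1(Cl)C2`, `CCC[C@H]1O[C@@H]2C=C[C@@]1(Cl)C2` and `CCC[C@@H]1O[C@]2(Cl)C=C[C@H]1C2`.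

What would one read from these drawings alone? The forecaster reasoned that a chlorine on a diene end would donate through its lone pair more than it would withdraw. The forecaster reasoned that this should move the largest occupied-orbital coefficient to C9. It expected the largest empty-orbital coefficient of the aldehyde on C5. The forecaster argued that pairing C9 with C5 and O7 with C2 would bring the two largest coefficients together. The forecaster expected that both meta paths would lie below both ortho paths. For the two shapes, the forecaster judged that a propyl chain would offer the diene no orbital contact, and that exo should be slightly easier within each pairing. The forecaster expected that this gap would be smaller than the one between the pairings.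

One convention for everything that now comes: unless something else is named, an energy here is an electronic energy at ωB97M-V/def2-TZVP on geometries from B3LYP-D3(BJ)/def2-SVP in the gas phase and a barrier is counted from the separated molecules. For the four barriers, the blind forecast that the barriers would rise in the order the exo meta path, the endo meta path, the exo ortho path and the endo ortho path does not hold: in rising order of the barrier in electronic energy above the separated molecules at ωB97M-V/def2-TZVP//B3LYP-D3(BJ)/def2-SVP in the gas phase: the endo ortho path, 20.8 kcal/mol, and the endo meta path, 20.9 kcal/mol, about the same; the exo meta path, 22.3 kcal/mol, and the exo ortho path, 23.1 kcal/mol, about the same.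

Look at the two endo paths. The barrier in electronic energy above the separated molecules at ωB97M-V/def2-TZVP//B3LYP-D3(BJ)/def2-SVP in the gas phase of the endo ortho path and that of the endo meta path lie 0.1 kcal/mol apart, which counts as about the same. The endo ortho path and the endo meta path lie too close to name a winner. For the spread over the whole set, we note a range of 2.3 kcal/mol between the lowest and the highest value of the barrier in electronic energy above the separated molecules at ωB97M-V/def2-TZVP//B3LYP-D3(BJ)/def2-SVP in the gas phase in the series. Each exo path now gets its own line on the board beside the endo ortho path. On one line, the barrier in electronic energy above the separated molecules at ωB97M-V/def2-TZVP//B3LYP-D3(BJ)/def2-SVP in the gas phase of the endo ortho path lies 1.5 kcal/mol below that of the exo meta path. On the next, the barrier in electronic energy above the separated molecules at ωB97M-V/def2-TZVP//B3LYP-D3(BJ)/def2-SVP in the gas phase of the endo ortho path lies 2.3 kcal/mol below that of the exo ortho path.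

What do the four saddle points look like? We fix the terms for reading them: bond orders are Wiberg bond orders in the IAO basis and charges are IAO charges, at B3LYP-D3(BJ)/def2-SVP. At each transition state the reacting atoms form a ring of six atoms. The transition state is central in all four paths.

On the board for the meta pairing we write that C9-C5 stands at 56% of its change in bond order at the transition state of the exo meta path, and that C2-O7 stands at 31% of its change in bond order. At the transition state of the exo meta path, C9-C5 is further along than C2-O7. The ortho pairing has C2-C5 and C9-O7 as its new bonds. For its endo shape we note that C2-C5 stands at 51% of its change in bond order at the transition state of the endo ortho path, and that C9-O7 stands at 39% of its change in bond order. For its exo shape we note that C2-C5 stands at 51% of its change in bond order at the transition state of the exo ortho path, and that C9-O7 stands at 41% of its change in bond order. Back in the meta pairing, for the endo shape, C9-C5 stands at 55% of its change in bond order at the transition state of the endo meta path, and C2-O7 stands at 33% of its change in bond order. At the transition state of the endo meta path, C9-C5 is further along than C2-O7.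

Now the charges, with the carbonyl oxygen to begin with. In rising order of the charge on O7 at the transition state: the exo meta path, -0.50 e, and the endo meta path, -0.49 e, about the same; the endo ortho path, -0.46 e, and the exo ortho path, -0.46 e, about the same. At the ends of the diene we write down -0.14 e on C9 at the transition state of the exo meta path and 0.10 e on C2. Beside these stand -0.02 e on C2 at the transition state of the endo ortho path and 0.01 e on C9. The third entry is -0.03 e on C2 at the transition state of the exo ortho path and 0.02 e on C9. We complete the list with -0.14 e on C9 at the transition state of the endo meta path and 0.11 e on C2.

Then the products. In rising order of the reaction energy in electronic energy between the separate, relaxed molecules of the two sides at ωB97M-V/def2-TZVP//B3LYP-D3(BJ)/def2-SVP in the gas phase: the endo meta path, -12.3 kcal/mol, and the endo ortho path, -12.3 kcal/mol, and the exo meta path, -12.2 kcal/mol, and the exo ortho path, -11.6 kcal/mol, about the same.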